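`C[C:2](C)=[CH2:9].Clc1ccc([C:5](=[O:1])[O:6][OH:3])cc1`

Start with what the drawing alone can vouch for. Two methyl groups sit on C2, and its double-bond partner C9 is a bare methylene end. In the other molecule, C5 carries the carbonyl oxygen O1, a para-chlorophenyl ring and O6; O6 leads on to O3, and H3 sits on O3. The step as drawn is `C[C:2](C)=[CH2:9].Clc1ccc([C:5](=[O:1])[O:6][OH:3])cc1>>C[C:2]1(C)[CH2:9][O:3]1.Clc1ccc([C:5]([OH:1])=[O:6])cc1`. The step drawn here, read from left to right, is an epoxidation of an alkene by a peracid (the Prilezhaev reaction). C9-O3, C2-O3 and H3-O1 form, while O3-H3 and O3-O6 break. C9-C2 drops to a single bond, C5-O1 drops to a single bond, and O6-C5 rises to a double bond.

What should one make of those groups? The forecaster reasoned that the two methyl groups should serve an attacking electrophilic oxygen well. It reasoned that the para-chlorophenyl group would make O3 more electrophilic. Both effects should lower the barrier, so the forecaster guessed a figure toward the low end of what this kind of step gives. The forecaster pictured O3 reaching the alkene first. H3 would stay on O3 until O3-O6 had begun to rupture, and C9-O3 should therefore change before O3-H3. The forecaster expected an early transition state, since the step should be strongly exothermic. The path should run in a single stage through one transition state, and the proton hop should follow with no intermediate.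

Before any figure is trusted, fix its terms: unless the sentence names something else, read every energy as electronic energy at B3LYP-D3(BJ)/def2-SVP in the gas phase and every barrier as measured from the complex of the two partners. Bond orders are Wiberg bond orders in the IAO basis and charges are IAO charges.

How far does O3 stand from C9 and C2 at the first point worth checking? Once 4% of the stretch of the path in which the bonds change lies behind, the electronic energy at B3LYP-D3(BJ)/def2-SVP in the gas phase has come to 9.2 kcal/mol above the complex of the two partners; C9-O3 measures 2.40 Å (bond order 0.07), C2-O3 measures 2.45 Å (0.05), H3-O1 measures 1.73 Å (0.10), O3-H3 measures 0.99 Å (0.75), O3-O6 measures 1.51 Å (0.88).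

Where does the transition state lie? 36% of the stretch of the path in which the bonds change lies before the transition state. And by the bond orders? The blind forecast that the transition state would be early holds: the several forming and breaking bonds have made 26% of their change in bond order at the transition state, on average: by that measure (under 40% early, over 60% late) it is early; where it lies on the way, in per cent of the stretch, is another measure.

How high is the transition state? In the calculation, one figure is a 24.7 kcal/mol barrier above the complex of the two partners, in electronic energy at ωB97M-V/def2-TZVP//B3LYP-D3(BJ)/def2-SVP in the gas phase. The path's own figure is a 16.4 kcal/mol barrier above the complex of the two partners, in electronic energy at B3LYP-D3(BJ)/def2-SVP in the gas phase. The blind forecast of 14.0 kcal/mol for the barrier in electronic energy above the complex of the two partners at B3LYP-D3(BJ)/def2-SVP in the gas phase turned out 2.4 kcal/mol too low.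

Now the sequence of C9-O3 and O3-H3. The blind forecast that C9-O3 would change before O3-H3 along the path holds: along the path C9-O3 changes before O3-H3. What do the halfway marks of these two bonds say? C9-O3 has made half of its change by 49% of the stretch of the path in which the bonds change, and O3-H3 has made half of its change by 85% of that stretch. Which goes sooner, O3-O6 or O3-H3? Along the path O3-H3 lags behind O3-O6. Is the departure of H3 from O3 a separate event from its arrival at O1? Along the path H3-O1 and O3-H3 change together. The blind forecast that the path would run in one stage holds: along the path the bonds change in one stage.

How much of O3-O6 remains at the final point to check, and where does H3 stand there? Once 73% of the stretch of the path in which the bonds change lies behind, the electronic energy at B3LYP-D3(BJ)/def2-SVP in the gas phase has come to 1.1 kcal/mol above the complex of the two partners; C9-O3 measures 1.68 Å (bond order 0.75), C2-O3 measures 1.84 Å (0.57), H3-O1 measures 1.50 Å (0.27), O3-H3 measures 1.10 Å (0.58), O3-O6 measures 2.16 Å (0.12). The path goes on beyond the point at 73% of that stretch: the energy there is still 58.7 kcal/mol above the minimum at the product end of the path. The calculation gives a reaction energy that comes to -57.6 kcal/mol between the minima at the two ends of the path, in electronic energy at B3LYP-D3(BJ)/def2-SVP in the gas phase.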